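Read from left to right in `Cl[Si:6]Cl.C1CC1[SiH3:3]>>Cl[SiH:6](Cl)[SiH2:3]C1CC1`, Si6 carries two chlorine atoms and no other atom, while Si3 carries three hydrogens, among them H3, and one carbon of a ring. That ring, in `[SiH3:3]C1CC1`, has three carbon atoms. As drawn, from left to right, this step is an insertion of a silylene into the Si-H bond of a hydrosilane. The silylene in this step bears two chlorine atoms on its silicon. Three bonds take part: Si6-Si3 is a new bond, Si6-H3 is a new bond, and Si3-H3 breaks. On the right of the arrow, Si6 therefore bears both chlorine atoms, the former H3 and Si3, and Si3 keeps its ring and its two remaining hydrogens.

What, then, is meant by the barrier of this step? The saddle point between these structures is a single point on a single surface, yet its height is a number that depends on how it is evaluated. Which value is being quoted, and from which zero is it counted? How far does that value move when the structures stay as they are and only the level changes?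

For this discussion, unless something else is named, barriers are counted from the separated molecules and given in electronic energy, in the gas phase, at ωB97M-V/def2-TZVP//B3LYP-D3(BJ)/def2-SVP. The calculation assigns the step a 15.4 kcal/mol barrier at ωB97M-V/def2-TZVP//B3LYP-D3(BJ)/def2-SVP in the gas phase, in electronic energy, above the separated molecules.

That figure belongs to one saddle point, and the same saddle point carries other figures. Now the level alone is varied: keeping the structures of the saddle point and of the minima on both sides as B3LYP-D3(BJ)/def2-SVP gave them, the barrier in electronic energy above the separated molecules in the gas phase is 15.6 kcal/mol at B3LYP-D3(BJ)/def2-SVP, 9.9 kcal/mol at PBE0-D3(BJ)/def2-SVP, 14.7 kcal/mol at ωB97X-D/6-311+G(d,p) and 15.4 kcal/mol at ωB97M-V/def2-TZVP. Each value can also be set against the level that supplied the geometry. In one such comparison, going from B3LYP-D3(BJ)/def2-SVP to PBE0-D3(BJ)/def2-SVP//B3LYP-D3(BJ)/def2-SVP, in electronic energy in the gas phase, lowers the barrier, counted from the separated molecules, by 5.7 kcal/mol. In a second comparison, going from B3LYP-D3(BJ)/def2-SVP to ωB97X-D/6-311+G(d,p)//B3LYP-D3(BJ)/def2-SVP, in electronic energy in the gas phase, moves the barrier, counted from the separated molecules, by 0.9 kcal/mol: the two values count as about the same.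

Where does the step lead? The step has a reaction energy of -27.4 kcal/mol at ωB97M-V/def2-TZVP//B3LYP-D3(BJ)/def2-SVP in the gas phase, in electronic energy, between the minima at the two ends of the path. The path shows a reaction energy of -25.6 kcal/mol at B3LYP-D3(BJ)/def2-SVP in the gas phase, in electronic energy, between the minima at the two ends of the path.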